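The forecaster thought first of a thermal ring closure of a four-atom chain. The chain is there in the drawing of `C/[C:4](O)=[N:7]/[C:9](O)=[CH2:6]`: the methylene carbon C6 is bonded to C9, C9 to N7, N7 to C4. C9 carries a hydroxy group. C4 carries a methyl group and the other hydroxy group. In `C[C:4]1(O)[N:7]=[C:9](O)[CH2:6]1` the two ends of the chain are joined, so a ring of four atoms has closed. The only bond that is new in the drawing is C4-C6, which forms. Nothing breaks outright. C9-C6 drops to a single bond, C9-N7 rises to a double bond, and C4-N7 drops to a single bond.

The forecaster reasoned that ring closure would be the hard direction of such a pair. It reasoned that the small ring should cost energy and that the product should give up the conjugation of the open chain. The forecaster argued that the two hydroxy groups would stabilise the open form further. In the forecaster's view the methyl group on C4 would help only slightly. The forecaster held that no group here would pull strongly enough to make the closure a polar step, so it expected a barrier typical of unassisted closures of this type. The forecaster assumed that the product would lie above the reactant, and it inferred that the transition state should look like the product. The forecaster pictured the end carbons as already twisted and pyramidal, and it expected the distance between them to be short by then. The guess on position was therefore late.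

Now the calculation, geometry before energy. One note on definitions: bond orders are Wiberg bond orders in the IAO basis and charges are IAO charges, at B3LYP-D3(BJ)/def2-SVP. On the shape of the path, the path has a single stage. At the saddle point the calculation gives C4-C6 at 2.22 Å at the transition state, and the closed ring has C4-C6 at 1.58 Å at the product end of the path. For the new bond the calculation gives C4-C6 with a bond order of 0.43 at the transition state, and C4-C6 has covered 44% of the way to its product bond order. The other three ring bonds come out as C9-C6 with a bond order of 1.26, C9-N7 with a bond order of 1.45 and C4-N7 with a bond order of 1.20. For the charges on the two ends, the calculation gives -0.46 e on C6 at the reactant end of the path and 0.39 e on C4. At the top of the path it gives -0.49 e on C6 at the transition state and 0.43 e on C4.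

Next the energies, with the convention up front: energies are given in electronic energy at M06-2X/def2-TZVP//B3LYP-D3(BJ)/def2-SVP in the gas phase, unless something else is named, and a barrier is counted from the minimum at the reactant end of the path. For the closure the calculation gives a barrier of 47.0 kcal/mol in electronic energy above the minimum at the reactant end of the path at M06-2X/def2-TZVP//B3LYP-D3(BJ)/def2-SVP in the gas phase. As a check across functionals, the same saddle point gives a barrier in electronic energy above the minimum at the reactant end of the path in the gas phase of 46.2 kcal/mol at B3LYP-D3(BJ)/def2-SVP, 45.4 kcal/mol at ωB97M-V/def2-TZVP and 47.0 kcal/mol at M06-2X/def2-TZVP. For the ring against the open chain the calculation gives a reaction energy of 8.7 kcal/mol in electronic energy between the minima at the two ends of the path at M06-2X/def2-TZVP//B3LYP-D3(BJ)/def2-SVP in the gas phase.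

Verdicts, item by item, for my own calibration. On the height of the climb: the blind forecast of 45.0 kcal/mol for the barrier in electronic energy above the minimum at the reactant end of the path at M06-2X/def2-TZVP//B3LYP-D3(BJ)/def2-SVP in the gas phase came out 2.0 kcal/mol too low, which counts as a hit. On the end-to-end distance: the blind forecast of 2.15 Å for C4-C6 at the transition state came out 0.07 Å too short, which counts as a hit. On where the saddle point sits along the path: the blind forecast that the transition state would be late does not hold: the transition state is central.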